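What the forecaster could see was the drawing, along with a note of the bonds that change, the level of theory and the medium. What it could not see was any number from the calculation: no energy, no distance, no bond order. Anyone planning this reaction wants to know how high the climb is and what the top of it looks like, and the forecaster had to answer both from the structures alone.

The drawing is `COc1cccc([N:6]=[N+:3]=[N-:4])c1.C[C:1]#[CH:5]>>COc1cccc(-[n:6]2[n:3][n:4][c:1](C)[cH:5]2)c1`. The step drawn here, read from left to right, is a 1,3-dipolar cycloaddition of an azide to an alkyne. Partner A is `COc1cccc([N:6]=[N+:3]=[N-:4])c1`, which bears N3, N4 and N6, and partner B is `[CH:5]#[C:1]C`, which bears C1 and C5.

Read the structures before anything else. N6 carries a benzene ring with a methoxy group in the meta position. N4 is the other end of the azide, and N3 sits between the two. On the alkyne, C1 carries the methyl group and C5 carries the hydrogen. Two bonds form, N6-C5 and N4-C1. Counting round the drawn product, the new ring has five atoms: three nitrogens and two carbons.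

The forecaster judged that neither partner was strongly activated. It reasoned that the methoxyphenyl group on N6 would be a mild donor and the methyl group on C1 a weak one. The forecaster concluded that both partners should be electron-rich. With no catalyst present, the barrier should be that of an unactivated thermal reaction. The N6-C5 contact should be the shorter of the two. The forecaster reasoned that the methyl group on C1 would hold N4-C1 back as the longer contact. The forecaster also reasoned that the step should give off a great deal of energy because a stable ring would form from a dipole and a triple bond. The transition state should then lie early, with the partners still apart and the alkyne only beginning to bend.

Now to the computed structures. The top of the climb carries a single imaginary frequency of 410i cm-1, and the path has a single stage.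

Start with the two contacts. At the aryl end of the azide, the saddle point has an N6-C5 distance of 2.20 Å at the transition state. The forecast of 2.15 Å for N6-C5 turned out 0.05 Å too short, which counts as a hit. At the methyl end of the alkyne, the same structure has an N4-C1 distance of 2.16 Å. The forecast of 2.28 Å for N4-C1 turned out 0.12 Å too long, which counts as a hit. Set side by side, N6-C5 at the transition state, 2.20 Å, is longer than N4-C1, 2.16 Å. For scale, the two new bonds end with an N6-C5 distance of 1.37 Å at the product end of the path and an N4-C1 distance of 1.37 Å.

Distances alone leave open how much of each bond exists at the top, so bond orders come next. The bond orders are of Wiberg's kind, in the IAO basis and the charges are IAO charges, at B3LYP-D3(BJ)/def2-SVP. The saddle point shows an N6-C5 bond order of 0.27 at the transition state and an N4-C1 bond order of 0.30. N6-C5 has covered 22% of the way to its product bond order, and N4-C1 has covered 23% of the way to its product bond order. The two forming bonds have made 23% of their change in bond order on average. The blind forecast that the transition state would be early holds: the saddle point is early. N4-C1 and N6-C5 are about equally far along at the transition state. The motion over the top is shared out between the two contacts: N6-C5 makes up 32% of the stretching of the two forming bonds in the imaginary mode, and N4-C1 makes up 68% of the stretching of the two forming bonds in the imaginary mode.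

Of the bonds already present, the two to watch are N3-N4 and C5-C1. The saddle point has an N3-N4 bond order of 2.11 at the transition state and a C5-C1 bond order of 2.53.

Charge shifts between the partners as well: partner A has taken up 0.05 e of charge at the transition state, and partner B has given up 0.05 e of charge at the transition state. Atom by atom, N6 moves from -0.25 e on N6 at the reactant end of the path to -0.17 e on N6 at the transition state. Its new neighbour C5 moves from -0.25 e on C5 at the reactant end of the path to -0.20 e on C5 at the transition state.

That leaves the cost of the step. Unless something else is named, barriers are counted from the complex of the two partners and given in electronic energy, in the gas phase, at ωB97M-V/def2-TZVP//B3LYP-D3(BJ)/def2-SVP. Bending the two molecules into their shapes at the top has a price on each side, and the electronic distortion energy of partner A at B3LYP-D3(BJ)/def2-SVP in the gas phase, 19.8 kcal/mol, is larger than that of partner B, 7.9 kcal/mol. Against that price stands an electronic interaction energy of -12.3 kcal/mol between the two distorted partners at the transition state at B3LYP-D3(BJ)/def2-SVP in the gas phase. Over the whole step, the energy balance is a reaction energy of -67.6 kcal/mol between the minima at the two ends of the path, in electronic energy at ωB97M-V/def2-TZVP//B3LYP-D3(BJ)/def2-SVP in the gas phase. One figure for the climb is a barrier of 15.3 kcal/mol above the separated molecules, in electronic energy at B3LYP-D3(BJ)/def2-SVP in the gas phase. The main figure is a barrier of 24.8 kcal/mol above the complex of the two partners, in electronic energy at ωB97M-V/def2-TZVP//B3LYP-D3(BJ)/def2-SVP in the gas phase. The blind forecast of 25.0 kcal/mol for the barrier in electronic energy above the complex of the two partners at ωB97M-V/def2-TZVP//B3LYP-D3(BJ)/def2-SVP in the gas phase turned out 0.2 kcal/mol too high, which counts as a hit.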